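As drawn, both reactions join one cyclic partner, `[CH2:5]=[N+:9]1CCC(=O)[N-:6]1`, to a monosubstituted alkene. In that partner C5 is a methylene end doubly bonded to the positively charged N9, and N6 is the negatively charged nitrogen, joined to N9 and to the carbonyl carbon. The methoxy member brings `C=COC`, and its reaction is `O=C1CC[N+:9](=[CH2:5])[N-:6]1.CO[CH:8]=[CH2:2]>>CO[C@H:8]1[CH2:5][N:9]2CCC(=O)[N:6]2[CH2:2]1`. The cyclopropyl member brings `[CH2:2]=[CH:8]C1CC1` to the same partner. In both alkenes C8 bears the varied group, through oxygen in one case and through a three-membered carbon ring in the other, while C2 is an unsubstituted methylene end. In the same step, C5-C8 forms and N6-C2 forms, while C5-N9 drops to a single bond and C8-C2 drops to a single bond. The one change thus sits directly on an atom that gains a bond.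

The forecaster thought the cyclopropyl group would be a mild donor with a weak effect on the alkene. The forecaster judged the methoxy group a far stronger donor. It reasoned that methoxy would bring the alkene's occupied orbital closer to the empty orbital of the dipole. It reasoned that methoxy would stabilize positive character developing at C8. The forecaster concluded that the methoxy member would have the lower barrier, and it guessed a figure for the gap.

For the energies, here the level is ωB97M-V/def2-TZVP//B3LYP-D3(BJ)/def2-SVP in the gas phase, energies are told in electronic energy and a barrier is measured from the separated molecules, save where something else is named. The blind forecast that the methoxy member would have the lower barrier does not hold: the barrier in electronic energy above the separated molecules at ωB97M-V/def2-TZVP//B3LYP-D3(BJ)/def2-SVP in the gas phase for the cyclopropyl member, 12.2 kcal/mol, is lower than that for the methoxy member, 15.4 kcal/mol. In the calculation, the barrier in electronic energy above the separated molecules at ωB97M-V/def2-TZVP//B3LYP-D3(BJ)/def2-SVP in the gas phase of the methoxy member lies 3.2 kcal/mol above that of the cyclopropyl member. On the size of that gap, the blind forecast of 3.0 kcal/mol for the gap by which the methoxy member would lie below the other, both barriers taken in electronic energy above the separated molecules at ωB97M-V/def2-TZVP//B3LYP-D3(BJ)/def2-SVP in the gas phase, came out 6.2 kcal/mol too large. Beside these stands a second pair of barriers: the barrier in electronic energy above the separated molecules at B3LYP-D3(BJ)/def2-SVP in the gas phase for the methoxy member, 11.0 kcal/mol, is higher than that for the cyclopropyl member, 7.7 kcal/mol.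

The group stands on C8, and the bond forming there is the one to ask about. At the saddle point, C5-C8 at the transition state of the cyclopropyl member, 2.15 Å, is longer than that bond at the transition state of the methoxy member, 2.11 Å. The other new bond closes at the methylene end of the alkene. Here N6-C2 at the transition state of the cyclopropyl member, 2.22 Å, is shorter than that bond at the transition state of the methoxy member, 2.27 Å. As for the position along the path, the transition state is early in both members.

The step ends at the ring-closed products, `CO[C@H]1CN2CCC(=O)N2C1` for the methoxy member and `O=C1CCN2C[C@H](C3CC3)CN12` for the cyclopropyl member. Between the two sides of each reaction, the reaction energy in electronic energy between the separate, relaxed molecules of the two sides at ωB97M-V/def2-TZVP//B3LYP-D3(BJ)/def2-SVP in the gas phase for the cyclopropyl member, -44.5 kcal/mol, is lower than that for the methoxy member, -41.8 kcal/mol.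

Charges on the reacting atoms are the remaining contrast, and the charges are IAO charges and the bond orders are of Wiberg's kind, in the IAO basis, at B3LYP-D3(BJ)/def2-SVP. On the atoms of the cyclic partner, the two members are about the same in the charge on C5 and the charge on N6, all at the transition state. The alkene carbons are where the members part. At the carbon that carries the group, the charge on C8 at the transition state of the cyclopropyl member, -0.16 e, is more negative than that at the transition state of the methoxy member, 0.02 e. At the methylene end, the charge on C2 at the transition state of the methoxy member, -0.28 e, is more negative than that at the transition state of the cyclopropyl member, -0.24 e.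

Does the barrier go along with the charge on C2?

In this pair the lower barrier in electronic energy above the separated molecules at ωB97M-V/def2-TZVP//B3LYP-D3(BJ)/def2-SVP in the gas phase goes with the less negative charge on C2 at the transition state.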